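As drawn, the dipole `COC(=O)[CH:1]=[N+:8]=[N-:4]` carries a methyl ester group on the diazo carbon C1, which also bears one hydrogen; N8 is the central nitrogen and N4 the terminal one. The alkyne `C[C:5]#[C:6]Br` has a methyl group on C5 and a bromine on C6. In the product `COC(=O)[C@@H:1]1[N:8]=[N:4][C:6](Br)=[C:5]1C` the bonds C1-C5 and N4-C6 are new bonds, and they close a ring of five atoms in which the ester group stays on C1, the methyl group on C5 and the bromine on C6.

The forecaster reasoned that the ester group would pull electron density out of the dipole. It reasoned that the bromine would leave C6 polarisable, and that the nitrogen end should therefore bond there. The forecaster argued that an internal alkyne with a substituent at each end should react with more difficulty than a terminal one. It thought that diazo compounds should be among the more reactive dipoles, so a moderate barrier was expected. For the reaction energy the forecaster reasoned that two pi bonds would be traded for two sigma bonds. It expected the conjugation given up by the dipole to trim that gain.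

A convention is needed at this point: barriers are counted from the separated molecules; unless something else is named they are given in electronic energy, in the gas phase, at ωB97M-V/def2-TZVP//B3LYP-D3(BJ)/def2-SVP. For the saddle point, whose reacting atoms form a ring of five, the calculation finds a barrier in electronic energy above the separated molecules at ωB97M-V/def2-TZVP//B3LYP-D3(BJ)/def2-SVP in the gas phase that comes to 20.7 kcal/mol. Concerning the height of this climb, the blind forecast of 17.0 kcal/mol for the barrier in electronic energy above the separated molecules at ωB97M-V/def2-TZVP//B3LYP-D3(BJ)/def2-SVP in the gas phase lies 3.7 kcal/mol under the calculated value. The other side of the step is described by a reaction energy of -52.1 kcal/mol in electronic energy between the separate, relaxed molecules of the two sides at ωB97M-V/def2-TZVP//B3LYP-D3(BJ)/def2-SVP in the gas phase. The blind forecast of -45.0 kcal/mol for the reaction energy in electronic energy between the separate, relaxed molecules of the two sides at ωB97M-V/def2-TZVP//B3LYP-D3(BJ)/def2-SVP in the gas phase lies 7.1 kcal/mol over the calculated value.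

The same saddle point can be quoted in other kinds of energy. With the vibrational ground state included, going from electronic energy to electronic energy with zero-point energy at B3LYP-D3(BJ)/def2-SVP in the gas phase moves the barrier, counted from the separated molecules, by 0.9 kcal/mol, which counts as about the same. With the thermal terms included, going from electronic energy to enthalpy at B3LYP-D3(BJ)/def2-SVP in the gas phase moves the barrier, counted from the separated molecules, by 0.5 kcal/mol, which counts as about the same. With the entropy term, going from electronic energy to free energy (harmonic, 1 atm) at B3LYP-D3(BJ)/def2-SVP in the gas phase raises the barrier, counted from the separated molecules, by 12.2 kcal/mol. The treatment of low modes after Grimme places the entropy of each vibration between that of a harmonic oscillator and that of a free rotor, closer to the rotor the softer the vibration, while zero-point energy and enthalpy stay harmonic. Under that treatment, going from electronic energy to free energy (low modes after Grimme, 1 atm) at B3LYP-D3(BJ)/def2-SVP in the gas phase raises the barrier, counted from the separated molecules, by 13.1 kcal/mol. With the standard state changed as well, the result is a barrier in free energy (low modes after Grimme, 1 M) above the separated molecules at ωB97M-V/def2-TZVP//B3LYP-D3(BJ)/def2-SVP in the gas phase that comes to 31.8 kcal/mol.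

There remains the starting point of the count. The two partners can form a complex, and from there one obtains a barrier in electronic energy above the complex of the two partners at ωB97M-V/def2-TZVP//B3LYP-D3(BJ)/def2-SVP in the gas phase that comes to 26.3 kcal/mol. At the level of the geometry, counted from the complex of the two partners the barrier in electronic energy at B3LYP-D3(BJ)/def2-SVP in the gas phase is 7.8 kcal/mol higher than counted from the separated molecules. One caution: in a basis of this size each partner borrows the other's basis functions once the two are close, which lowers the complex and the transition state by a few kcal/mol against the separated molecules (basis-set superposition).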